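The ring of atoms in which the bonds change has six members, and they carry their labels in the reaction `C[C:7]([CH:6]=[CH2:4])=[CH2:3].O=C[CH:5]=[CH2:9]>>C[C:7]1=[CH:6][CH2:4][CH2:9][C@@H:5](C=O)[CH2:3]1`.

The step drawn here, read from left to right, is a Diels-Alder reaction.

Which molecules meet on the left? One is isoprene, the diene, a chain of four carbons C3, C7, C6 and C4, with its double bonds at C7-C3 and C4-C6. The other is acrolein, with its carbon-carbon double bond at C9-C5.

What stands on the right? A single molecule, `C[C:7]1=[CH:6][CH2:4][CH2:9][C@@H:5](C=O)[CH2:3]1`, a cyclohexene ring with its double bond between C6 and C7.

Which bonds are new? C4-C9 forms and C3-C5 forms, and the ring closes.

Which bonds are gone? Three double bonds are lost as such: C7-C3 drops to a single bond, C4-C6 drops to a single bond and C9-C5 drops to a single bond. C6-C7 rises to a double bond.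

What sits at the reacting atoms? C7 bears the methyl group and C5 bears the formyl group. In the product C3 lies between these two carbons, and C5 is a stereocentre, drawn with one configuration.

A single level serves throughout, B3LYP-D3(BJ)/def2-SVP in the gas phase, for geometries and harmonic frequencies too; in this class two molecules become one; both reaction energies are taken between the separate, relaxed molecules of the two sides, the reactant side's energy being taken off the product side's.

The electronic reaction energy of this step, -45.4 kcal/mol, becomes -40.3 kcal/mol with zero-point energy: the correction amounts to +5.1 kcal/mol.

Every vibration keeps some energy even at absolute zero, its zero-point energy; where two molecules join, part of their translation and rotation turns into new vibrations, which add to the product side's zero-point energy.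

Across all classes, over 22,029 computed steps in which two molecules become one (none larger than 28 non-hydrogen atoms), +4.5 kcal/mol is the median correction, and from +3.4 kcal/mol to +5.6 kcal/mol lie four in five; where no class is known, add 4.5 kcal/mol to the electronic reaction energy and keep a margin of 1.1 kcal/mol. That margin comes from the classes counted, most of them cycloadditions, and holds less often outside them.

Counting this class alone, 4,083 steps give a median correction of +5.1 kcal/mol, four in five between +3.6 kcal/mol and +5.6 kcal/mol; this step lies inside that range.

The class's rule gives a further step's reaction energy with zero-point energy as its electronic reaction energy plus 5.1 kcal/mol, give or take 1.5 kcal/mol (how far that range reaches from its median); neither margin says how accurate a reaction energy is at this level: each measures the spread of the correction.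

On this step, by the count of molecules alone, -45.4 kcal/mol plus 4.5 kcal/mol gives -40.9 kcal/mol, 0.6 kcal/mol from the computed -40.3 kcal/mol: inside the count's margin of 1.1 kcal/mol.

The class's rule on this step: -45.4 kcal/mol plus 5.1 kcal/mol gives -40.3 kcal/mol, which is the computed value to the tenth; on this step the class's rule is the closer of the two.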